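`C[Si](C)(C)[C@H:1]1[CH:5]=[CH:7][O:6]1>>C[Si](C)(C)/[CH:1]=[CH:5]/[CH:7]=[O:6]` and `COC(=O)c1ccc([C@H:1]2[CH:5]=[CH:7][O:6]2)cc1>>COC(=O)c1ccc(/[CH:1]=[CH:5]/[CH:7]=[O:6])cc1`

The two reactions shown share their class: either one, taken from left to right as drawn, is a four-electron ring opening of a 2H-oxete.

Both the trimethylsilyl member and the 4-(methoxycarbonyl)phenyl member have the same reacting skeleton. The left-hand side of each is a four-membered ring of three carbons and one oxygen, with one carbon-carbon double bond in the ring. Its atoms run C1, C5, C7 and O6, and the ring closes through the bond from O6 to C1. The right-hand side of each is an open chain of the same four atoms, with C1 at one end and an aldehyde group, C7 and O6, at the other. O6-C1 breaks, and the ring is gone. C5-C1 rises to a double bond, O6-C7 rises to a double bond, and C7-C5 drops to a single bond.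

The one group changed is the substituent on C1. In the trimethylsilyl member, C1 is bonded to a silicon atom bearing three methyl groups. In the 4-(methoxycarbonyl)phenyl member, C1 is bonded to a carbon of a benzene ring, and a methyl ester stands at the para position of that ring. The group thus sits directly on an atom whose bonds change, on each side: on the left-hand side on the ring carbon bonded to O6, on the right-hand side on the chain end double-bonded to C5.

The four reaction energies are electronic energies, computed at B3LYP-D3(BJ)/def2-SVP; lower means further towards the negative; at 1.0 kcal/mol or less apart, two reaction energies are too close to call; right-hand side less left-hand side, taken between the reactant and the product, each at its lowest located minimum: that is either member's reaction energy; in the solvent model no structure is relaxed again: reactants and products stand as optimised in the gas phase.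

The trimethylsilyl member has a reaction energy of -30.5 kcal/mol in the gas phase, the 4-(methoxycarbonyl)phenyl member one of -33.8 kcal/mol; the difference comes to 3.3 kcal/mol, and the lower value belongs to the 4-(methoxycarbonyl)phenyl member.

In a conductor-like polarizable continuum model of toluene, -31.2 kcal/mol is computed as the reaction energy of the trimethylsilyl member, -34.7 kcal/mol as that of the 4-(methoxycarbonyl)phenyl member; the difference comes to 3.5 kcal/mol, and the lower value belongs to the 4-(methoxycarbonyl)phenyl member.

The 4-(methoxycarbonyl)phenyl member's reaction energy less the trimethylsilyl member's equals the energy of an exchange on paper, in which the 4-(methoxycarbonyl)phenyl member's reaction runs forwards and the trimethylsilyl member's backwards.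

Putting the conductor-like model of toluene in place of the gas phase shifts the trimethylsilyl member's reaction energy by -0.7 kcal/mol and the 4-(methoxycarbonyl)phenyl member's by -0.9 kcal/mol; the difference between the two changes by 0.2 kcal/mol, from -3.3 kcal/mol to -3.5 kcal/mol.

From 264 reactions of this class 368 pairs were formed and counted: a pair's difference changes by a median of 0.3 kcal/mol, against 0.5 kcal/mol for a reaction energy alone, both as sizes; in eight pairs out of ten the change is 0.6 kcal/mol or less; 303 pairs can be ranked in the gas phase, and in the conductor-like model of toluene the ranking is unchanged in 295, reversed in none and lost, as too close, in 8; that count includes this pair.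

On a further pair from this class, carry the difference in the gas phase over unchanged; eight times out of ten the difference in the conductor-like model of toluene lies within 0.6 kcal/mol of that; the ranking is kept in 295 of 303 ranked pairs; the 0.3 kcal/mol of a difference compares with 0.5 kcal/mol for a reaction energy on its own: larger, though not double; the 0.6 kcal/mol reflects how the differences scatter, not how accurate the continuum model is.

Held against that rule, this pair's difference changes by 0.2 kcal/mol, within the rule's 0.6 kcal/mol; the 4-(methoxycarbonyl)phenyl member stays the lower member, in the gas phase and in the conductor-like model of toluene.

How often such an estimate holds was counted on some computed cases of the class; for further cases it may hold less often.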